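`C[CH:3](C)[C:1](=O)/[C:7](O)=[CH:2]/O`

Question: what does exchanging the hydroxy group on C2 for an amino group do to the barrier of this isopropyl shift, and what do the two transition states show?

Begin with the structures as drawn. The hydroxy member is `C[CH:3](C)[C:1](=O)/[C:7](O)=[CH:2]/O`, and the amino member is `C[CH:3](C)[C:1](=O)/[C:7](O)=[CH:2]/N`. In both, the isopropyl carbon C3 is bonded to the carbonyl carbon C1. C1 is bonded to C7, which bears a hydroxy group, and C7 is doubly bonded to C2. The group that varies sits directly on C2, an atom that receives a new bond. Between reactant and product C3-C1 breaks and C3-C2 forms. C1 becomes the central carbon of a ketene, as in `C[CH:3](C)[C@@H:2](O)[C:7](O)=[C:1]=O`. The reacting atoms C3, C1, C7 and C2 form a ring of four atoms at the saddle point.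

From the structures alone, the forecaster reasoned that C3 brings its bonding pair to C2 and that C2 must accept it. It reasoned that the heteroatom on C2 is conjugated through the double bond into the carbonyl group, and that the amino group should stabilise its reactant to a greater degree as the stronger donor. A strong donor on C2 would also resist the incoming carbon, whereas the hydroxy group was expected to leave C2 the better acceptor. The forecaster judged the two product sides alike, so that reactant and transition state would decide the difference.

For the energies a convention is needed: what follows is electronic energy at B3LYP-D3/TZVP in the gas phase wherever nothing else is named, with each barrier counted from the reactant as the data set optimised it on its own. The energies are the RGD1 data set's own, at B3LYP-D3/TZVP; the set assigned each saddle point to its reaction with a trained classifier and reports no path followed from any of them at a DFT level; bond orders and charges are ours, at B3LYP-D3(BJ)/def2-SVP on the data set's geometries. On which member has which barrier: the blind forecast that the hydroxy member would have the lower barrier holds: the barrier in electronic energy at B3LYP-D3/TZVP in the gas phase (above the reactant as the data set optimised it on its own) for the hydroxy member, 77.5 kcal/mol, is lower than that for the amino member, 83.0 kcal/mol. From one member to the other, the calculation gives that the barrier in electronic energy at B3LYP-D3/TZVP in the gas phase (above the reactant as the data set optimised it on its own) of the hydroxy member lies 5.5 kcal/mol below that of the amino member.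

Now the two saddle points, one at a time. The varied group stands on C2. The bond to ask about is C3-C2, set against C3-C1. For the hydroxy member the calculation gives that C3-C1 at the transition state of the hydroxy member, 2.18 Å, is shorter than C3-C2, 2.28 Å. For the amino member, C3-C2 at the transition state of the amino member, 2.30 Å, is longer than C3-C1, 2.21 Å. Side by side, the two members are about the same in the C3-C2 distance, the C3-C1 distance and the charge on C1, all at the transition state. On position, the transition state is central in both members.

Next the charges, for which charges are IAO charges and bond orders are Wiberg bond orders in the IAO basis, at B3LYP-D3(BJ)/def2-SVP on the data set's geometries. The migrating carbon carries -0.19 e on C3 at the transition state of the hydroxy member and -0.21 e on C3 at the transition state of the amino member. At the carbon that bears the varied group, the charge on C2 at the transition state of the amino member, 0.07 e, is more negative than that at the transition state of the hydroxy member, 0.16 e.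

For the product side the calculation gives that the reaction energy in electronic energy at B3LYP-D3/TZVP in the gas phase (between the molecules of the two sides, each as the data set optimised it on its own) for the amino member, 33.1 kcal/mol, is higher than that for the hydroxy member, 18.8 kcal/mol.

On the size of the gap between the barriers: the blind forecast of 5.0 kcal/mol for the gap by which the hydroxy member would lie below the other, both barriers taken in electronic energy at B3LYP-D3/TZVP in the gas phase (above the reactant as the data set optimised it on its own), came out 0.5 kcal/mol too small, which counts as a hit.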